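Put yourself where the forecaster stood. It could see the structures, the bonds that change, the level and the medium, and it could see no number of the calculation. Here is the step it had in front of it: `C/[N+:2]([CH2-:8])=[CH:9]\c1ccccc1.C[C:7]#[CH:6]>>C[N:2]1[CH2:8][CH:6]=[C:7](C)[C@@H:9]1c1ccccc1`.

As drawn, from left to right, this step is a 1,3-dipolar cycloaddition of an azomethine ylide to an alkyne.

Partner A is `[CH2-:8]/[N+:2](C)=[CH:9]/c1ccccc1`, which bears N2, C8 and C9, and partner B is `[CH:6]#[C:7]C`, which bears C6 and C7.

Read the drawing with me. N2 carries the positive charge and a methyl group, and it stands between C8, a methylene end with the negative charge as drawn, and C9, which bears a phenyl ring. In partner B, C6 is the terminal carbon of the triple bond and C7 carries the methyl group. What has to happen? Two bonds form, C9-C7 and C8-C6. C9-N2, drawn double in partner A, drops to a single bond, and C7-C6, drawn triple in partner B, drops to a double bond. The product, as drawn, has a five-membered ring that holds N2.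

So what did the forecaster make of these structures? The forecaster judged C8 to be a bare methylene end holding the negative charge. It reasoned that the phenyl group on C9 would spread charge out. It thought C6 would be the more open and more electrophilic carbon (the latter probably a mistake, as C6 is the more electron-rich end of this alkyne), and it expected the methyl group on C7 to get in the way. The forecaster expected C8-C6 to be noticeably shorter than C9-C7 at the transition state. It expected both forming distances to stay well beyond bonding range. The forecaster guessed a length for each forming bond from these points.

And the look of the transition state? The forecaster concluded that long forming bonds and little ring closure would place it early on the path.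

What about the height of the barrier? The forecaster reasoned that a dipole high in energy should need little distortion of either partner. It expected the linear alkyne to bend, and it expected that bending to add to the cost. It also expected the methyl and phenyl groups to add a small penalty on the C9-C7 side. The forecaster guessed a figure for the barrier from these points.

Now turn to the calculation. It locates a saddle point with a single imaginary frequency of 333i cm-1, and along the path the bonds change in one stage.

How long are the two contacts there? Take C8-C6. The optimised transition state has a C8-C6 distance of 2.38 Å at the transition state. The forecast of 2.25 Å for C8-C6 came out 0.13 Å too short, which counts as a hit. The other contact comes next: the same structure has a C9-C7 distance of 2.56 Å. As to C9-C7, the forecast of 2.50 Å for C9-C7 came out 0.06 Å too short, which counts as a hit. Compare the closed ring, with a C8-C6 distance of 1.50 Å at the product end of the path and a C9-C7 distance of 1.52 Å.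

How much bonding do you find at those distances? Bond orders are Wiberg bond orders in the IAO basis and charges are IAO charges, at B3LYP-D3(BJ)/def2-SVP. The new contacts carry a C8-C6 bond order of 0.25 at the transition state and a C9-C7 bond order of 0.18. The bonds of the old framework stand at a C7-C6 bond order of 2.62, a C9-N2 bond order of 1.28 and a C8-N2 bond order of 1.33. Put as progress, C8-C6 stands at 23% of its change in bond order, and C9-C7 stands at 17% of its change in bond order. The two forming bonds have made 20% of their change in bond order on average, and the structure has a synchronicity of 0.86 at the transition state.

Where on the path does that put the saddle point? The blind forecast that the transition state would be early holds: this is an early transition state.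

Has charge moved between the partners by then? Partner A has given up 0.10 e of charge at the transition state, and partner B has taken up 0.10 e of charge at the transition state.

Which orbitals face each other? Partner A has the HOMO of partner A at -4.3 eV at B3LYP-D3(BJ)/def2-SVP and the LUMO of partner A at -1.1 eV at B3LYP-D3(BJ)/def2-SVP. Partner B has the HOMO of partner B at -7.3 eV at B3LYP-D3(BJ)/def2-SVP and the LUMO of partner B at 1.3 eV at B3LYP-D3(BJ)/def2-SVP. Across the pair, the gap from the HOMO of partner B to the LUMO of partner A at B3LYP-D3(BJ)/def2-SVP, 6.2 eV, is larger than the gap from the HOMO of partner A to the LUMO of partner B at B3LYP-D3(BJ)/def2-SVP, 5.6 eV.

That leaves the energies. For these, unless something else is named, barriers are counted from the separated molecules and given in enthalpy, in the gas phase, at ωB97M-V/def2-TZVP//B3LYP-D3(BJ)/def2-SVP.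

What does the geometry of the saddle point cost you? Partner A asks for 5.2 kcal/mol of electronic energy to distort partner A into its transition-state shape at B3LYP-D3(BJ)/def2-SVP in the gas phase. Partner B asks for 6.7 kcal/mol of electronic energy to distort partner B into its transition-state shape at B3LYP-D3(BJ)/def2-SVP in the gas phase. Against that stands an electronic interaction energy of -13.4 kcal/mol between the two distorted partners at the transition state at B3LYP-D3(BJ)/def2-SVP in the gas phase.

The whole step comes with a reaction energy that comes to -85.1 kcal/mol between the separate, relaxed molecules of the two sides, in enthalpy at ωB97M-V/def2-TZVP//B3LYP-D3(BJ)/def2-SVP in the gas phase.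

How high is the climb? From the calculation comes a barrier that comes to 5.6 kcal/mol above the complex of the two partners, in enthalpy at ωB97M-V/def2-TZVP//B3LYP-D3(BJ)/def2-SVP in the gas phase. The other figure is a barrier that comes to 1.6 kcal/mol above the separated molecules, in enthalpy at ωB97M-V/def2-TZVP//B3LYP-D3(BJ)/def2-SVP in the gas phase. The blind forecast of 12.0 kcal/mol for the barrier in enthalpy above the separated molecules at ωB97M-V/def2-TZVP//B3LYP-D3(BJ)/def2-SVP in the gas phase came out 10.4 kcal/mol too high.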